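On seeing the two structures, the forecaster thought of a cycloaddition in which the diazo carbon and the terminal nitrogen would serve as the two ends of a dipole. The drawn structures fix the bookkeeping. Partner A is `C=C[C:1](=[N+:2]=[N-:4])C(=O)OC`, which bears C1, N2 and N4, and partner B is `C[C:3]#[C:9]Br`, which bears C3 and C9. C1 carries a vinyl group and a methyl ester group, C9 carries bromine, and C3 carries a methyl group. The bonds C1-C9 and N4-C3 form, and the product as drawn is a ring of five atoms made of C1, N2, N4, C3 and C9.

The forecaster reasoned that both new bonds would be made in a single transition state, though it thought that they need not be made to the same extent. The forecaster argued that bromine should make C9 the electrophilic end of the alkyne and that the methyl group should make C3 the nucleophilic end, which is probably mistaken, since a methyl group tends to make the far carbon, here C9, more nucleophilic. It reasoned that the carbon end of the dipole would be nucleophilic and that the nitrogen end would be electrophilic. The forecaster concluded that the carbon-carbon contact should therefore run in front and that the nitrogen-carbon contact should stay clearly the longer one at the saddle point. The forecaster assumed an energy-releasing cycloaddition, so it expected a transition state before the midpoint, which it would call early. For the height of the climb, the forecaster judged that the ester and vinyl groups should delocalise electron density and make the dipole sluggish. It thought that the extended arrangement of the vinyl group would stabilise the reactant further and that the alkyne would offer scant activation, so the barrier was expected to be of middling height.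

Geometry comes first in the computed results. In the optimised saddle point, whose reacting atoms form a ring of five atoms and whose ester carbonyl group is s-trans to the C1-N2 double bond, the carbon-carbon contact appears as C1-C9 at 2.32 Å at the transition state. The forecast of 2.22 Å for C1-C9 is 0.10 Å shorter than the calculated value and counts as a hit. The second contact of that structure is found as N4-C3 at 2.20 Å. For this nitrogen-carbon distance, the forecast of 2.55 Å for N4-C3 is 0.35 Å longer than the calculated value. The guess that this contact would stay clearly the longer one does not hold, as it is the shorter.

How far has the bonding come at that point? A convention is needed here: by bond order is meant the Wiberg bond order in the IAO basis, by charge the IAO charge, at B3LYP-D3(BJ)/def2-SVP. On that definition C1-C9 has made 26% of its change in bond order at the transition state, and N4-C3 has made 27% of its change in bond order. The vibrational analysis adds a single imaginary frequency of 436i cm-1. As to the position of the saddle point along the path, the blind forecast that the transition state would be early holds: this is an early transition state.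

The energy is the remaining question, and its convention is stated once: unless something else is named, an energy here is an electronic energy at B3LYP-D3(BJ)/def2-TZVP on geometries from B3LYP-D3(BJ)/def2-SVP in the gas phase, and a barrier is counted from the separated molecules. The calculation finds a 19.2 kcal/mol barrier in electronic energy above the separated molecules at B3LYP-D3(BJ)/def2-TZVP//B3LYP-D3(BJ)/def2-SVP in the gas phase. The blind forecast of 21.5 kcal/mol for the barrier in electronic energy above the separated molecules at B3LYP-D3(BJ)/def2-TZVP//B3LYP-D3(BJ)/def2-SVP in the gas phase lies 2.3 kcal/mol over the calculated value.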